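`COC/[N:6]=[C:9](C)/[CH:5]=[C:8](/C)[O:4][C:2](C)=O>>COC[N:6](/[C:9](C)=[CH:5]\[C:8](C)=[O:4])[C:2](C)=O`

`CC/[N:6]=[C:9](C)/[CH:5]=[C:8](/C)[O:4][C:2](C)=O>>CC[N:6](/[C:9](C)=[CH:5]\[C:8](C)=[O:4])[C:2](C)=O`

One class holds both reactions shown: taken from left to right as drawn, either one is a 1,5-shift of an acyl group from oxygen to nitrogen.

Both the methoxymethyl member and the ethyl member share one skeleton of reacting atoms, N6, C9, C5, C8, O4 and C2, with a methyl group on each of C9, C8 and C2. On the left-hand side of each reaction stands one open-chain molecule: N6 is doubly bonded to C9, C5 is doubly bonded to C8, and O4 links C8 to the acetyl carbon C2. On the right-hand side stands one open-chain molecule again, in which the acetyl group is attached through C2 to N6 and O4 is a carbonyl oxygen on C8. The right-hand side thus has the new bond N6-C2, and O4-C2 is lost. Along the chain, N6-C9 drops to a single bond, C9-C5 rises to a double bond, C5-C8 drops to a single bond and C8-O4 rises to a double bond. The one group that is changed stands on N6, an atom whose bonds change, on both sides of the reaction: methoxymethyl in one member, ethyl in the other. In each case a methylene carbon is the atom bonded to N6; beyond it, the methoxymethyl member has an oxygen and a methyl group, and the ethyl member has a methyl group.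

A difference of 1.0 kcal/mol or less is too close to call; above that, the lower reaction energy is the more negative or less positive one; for both members the reaction energy is taken between the reactant and the product, each at its lowest located minimum, right-hand side less left-hand side; the four numbers rest on the structures optimised at B3LYP-D3(BJ)/def2-SVP; neither the kind of energy nor the medium changes: each number is an electronic reaction energy in the gas phase.

The methoxymethyl member's reaction energy at B3LYP-D3(BJ)/def2-SVP amounts to -14.1 kcal/mol, the ethyl member's to -11.5 kcal/mol, so that the methoxymethyl member lies 2.6 kcal/mol lower.

Taken at ωB97M-V/def2-TZVP, the reaction energy is -12.2 kcal/mol in the methoxymethyl member's case and -9.3 kcal/mol in the ethyl member's; the difference comes to 2.9 kcal/mol, and the lower value belongs to the methoxymethyl member.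

On paper, the ethyl member's reaction forwards and the methoxymethyl member's backwards add up to an exchange, whose energy is the ethyl member's reaction energy less the methoxymethyl member's.

As the level changes, the methoxymethyl member's reaction energy shifts by +1.9 kcal/mol, the ethyl member's by +2.2 kcal/mol; with its sign, the difference is +2.6 kcal/mol before and +2.9 kcal/mol after the change, 0.3 kcal/mol apart.

The count for this class covers 170 pairs built from 149 reactions: this change of level shifts a reaction energy by 2.7 kcal/mol and the difference within a pair by 0.5 kcal/mol, median sizes; in eight pairs out of ten the difference changes by at most 1.4 kcal/mol; 108 pairs can be ranked at B3LYP-D3(BJ)/def2-SVP, and at ωB97M-V/def2-TZVP the ranking is unchanged in 96, reversed in 1 and lost, as too close, in 11; that count includes this pair.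

If a further pair from the class is to be judged, the difference at ωB97M-V/def2-TZVP can be put equal to the one at B3LYP-D3(BJ)/def2-SVP, a rule that is off by 1.4 kcal/mol or less eight times out of ten; in 96 of the 108 ranked pairs the lower member stays the same; for a single reaction energy the median shift is 2.7 kcal/mol, two times the difference's 0.5 kcal/mol or more; the accuracy of either level is not what these counts test.

The rule, applied to this pair, misses by 0.3 kcal/mol, within the 1.4 kcal/mol allowed; at B3LYP-D3(BJ)/def2-SVP as at ωB97M-V/def2-TZVP, the lower reaction energy belongs to the methoxymethyl member.

How often such an estimate holds was counted on some computed cases of the class; for further cases it may hold less often.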